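`CC(C)(Br)[C:7]#[CH:9].C[BH:5]C>>CC(C)(Br)/[CH:7]=[CH:9]/[B:5](C)C`

`CCC(C)(C)[C:7]#[CH:9].C[BH:5]C>>CCC(C)(C)/[CH:7]=[CH:9]/[B:5](C)C`

One class holds both reactions shown: taken from left to right as drawn, either one is a hydroboration of an alkyne by a free monomeric borane, boron and hydrogen adding to one side over four centres.

The single change between the two structures: the fully substituted carbon attached to the alkyne carries a bromine atom in the bromo member and an ethyl group in the ethyl member. Now the two sides, for both members at once. The left-hand side holds two separate molecules. One is a terminal alkyne, with C7 triply bonded to C9 and C9 still carrying its own hydrogen. The other is dimethylborane, where B5 carries two methyl groups and H5. The right-hand side holds one molecule, an alkenylborane, with the dimethylboryl unit on C9 and the former H5 on C7.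

Bond bookkeeping, identical in the two members: C9-B5 forms, C7-H5 forms, and B5-H5 breaks. C9-C7 is drawn triple on the left-hand side and double on the right-hand side.

Note to self on where the changed group sits: it stands on none of these atoms but on a neighbour of one of them. Its carbon, the fully substituted one, is bonded directly to C7, which places the bromine or ethyl group two bonds from C7 and three from C9 on both sides. On the right-hand side, it is four bonds from B5.

For both members the reaction energy is taken between the separate, relaxed molecules of the two sides, right-hand side less left-hand side; the structures of reactants and products were optimised once, at B3LYP-D3(BJ)/def2-SVP, and both levels use them; two reaction energies within 1.0 kcal/mol of each other are too close to call; otherwise the more negative one is named as the lower; gas phase and electronic energy are common to the four reaction energies.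

The reaction energies at B3LYP-D3(BJ)/def2-SVP are -56.8 kcal/mol (the bromo member) and -53.9 kcal/mol (the ethyl member), so that the bromo member lies 2.9 kcal/mol lower.

Taken at ωB97M-V/def2-TZVP, the reaction energy is -53.3 kcal/mol in the bromo member's case and -50.2 kcal/mol in the ethyl member's, so that the bromo member lies 3.1 kcal/mol lower.

Run the ethyl member's reaction forwards and the bromo member's backwards, on paper: the energy of that exchange is the ethyl member's reaction energy less the bromo member's.

As the level changes, the bromo member's reaction energy shifts by +3.5 kcal/mol, the ethyl member's by +3.7 kcal/mol; that takes the difference from +2.9 kcal/mol to +3.1 kcal/mol: a change of 0.2 kcal/mol.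

For this class the count runs over 90 pairs, which draw on 68 reactions: 0.3 kcal/mol is the median size of a difference's change, 3.6 kcal/mol that of a reaction energy's shift; in eight pairs out of ten the change is 0.6 kcal/mol or less; a lower member is named at B3LYP-D3(BJ)/def2-SVP in 57 pairs; at ωB97M-V/def2-TZVP that member stays lower in 54, gives way in none, and the call is too close in 3; the pairs counted for the class include this pair.

Given a further pair from this class, take the difference as it stands at B3LYP-D3(BJ)/def2-SVP and use that value at ωB97M-V/def2-TZVP: eight pairs out of ten stay within 0.6 kcal/mol; the lower member stays the lower in 54 of 57 pairs that can be ranked; for a single reaction energy the median shift is 3.6 kcal/mol: at least twice a difference's 0.3 kcal/mol; agreement between the two settings is counted; the accuracy of either level is a separate matter.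

For this pair the rule is off by 0.2 kcal/mol, a miss within the 0.6 kcal/mol that covers eight pairs in ten; and the bromo member keeps the lower reaction energy from B3LYP-D3(BJ)/def2-SVP to ωB97M-V/def2-TZVP.

How often such an estimate holds was counted on some computed cases of the class; for further cases it may hold less often.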